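`COc1ccc([C:9]2=[N:5][C@H:6](C)[CH2:1]2)cc1`

C9 carries a phenyl ring with a methoxy group para to the point of attachment. C6 carries a methyl group and one hydrogen, C1 is a methylene carbon with two hydrogens, and N5 bears no substituent. The reactant, `COc1ccc([C:9]2=[N:5][C@H:6](C)[CH2:1]2)cc1`, is a four-membered ring of three carbons and one nitrogen. Within that ring, C9 is double-bonded to N5, N5 is singly bonded to C6, C6 is singly bonded to C1, and C1 closes the ring by a single bond to C9. C6 is a stereocentre, with N5, C1, the methyl carbon and a hydrogen as its four neighbours. With labels on the reacting atoms, the step is written `COc1ccc([C:9]2=[N:5][C@H:6](C)[CH2:1]2)cc1>>COc1ccc([C:9](/[N:5]=[CH:6]\C)=[CH2:1])cc1`. In this step the ring opens: C1-C6 breaks, C1-C9 rises to a double bond, N5-C6 rises to a double bond, and C9-N5 drops to a single bond. The product, `[CH2:1]=[C:9](/[N:5]=[CH:6]\C)c1ccc(OC)cc1`, is an open chain whose reacting atoms run C1, C9, N5, C6, with a double bond at each end of this sequence and a single bond in the middle. The methoxyphenyl group stays on C9, which now bears C1 as a methylene end. The methyl group stays on C6, which now has three neighbours, so the stereocentre of the reactant is gone. N5 now links the two double bonds, and C1 keeps its two hydrogens. As drawn, the methyl group and C9 stand on the same side of the new double bond between N5 and C6. Every hydrogen stays on its atom.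

As drawn, this reaction is a four-electron ring opening of a 1-azetine; a card of that class is counted over 35 such reactions that we have computed ourselves, each with a path that joins its two ends; all of them are computed here along the path that forms the new stereogenic double bond in the (Z) form, start from a 2-methoxy-1-azetine with a group at position 4, a 2-phenyl-1-azetine with a group at position 4, a 4-methyl-1-azetine with a group at position 2 or a 1-azetine with a group at position 3, and have 11 to 15 non-hydrogen atoms in all. The level is ωB97M-V/def2-TZVP//B3LYP-D3(BJ)/def2-SVP in the gas phase, the energies are electronic, and a barrier counts from the minimum at the reactant end of the path. The card's barriers have a median of 41.9 kcal/mol; eight of ten lie between 37.4 kcal/mol and 43.8 kcal/mol. Tried on its own members, each left out in turn, the median of the others misses the calculated barrier by 1.8 kcal/mol on the mean; 69% of these estimates lie within two kcal/mol. Left out in its turn, this reaction is given 42.0 kcal/mol. The calculation gives a barrier of 41.8 kcal/mol. Among the card's barriers this one lies inside the span that holds eight of ten. The estimate came out 0.2 kcal/mol too high, a miss smaller than the card's mean error of 1.8 kcal/mol. At the saddle point, C1-C6: between 2.15 Å and 2.23 Å in eight of ten of the card's reactions, 2.16 Å by the card's estimate, 2.17 Å in the calculation. Judged by how far the bond changes have come, the transition state is central.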